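What has to happen to get from one side of `C=[C:1]1[N-:7][N@H+:9]1[CH2:8]C>>C=[C:1]1[N:7]([CH2:8]C)[NH:9]1` to the other, and how much does the barrier of that step depend on the way it is calculated?

The bond to be made is C8-N7 and the bond to be broken is C8-N9: the carbon C8 leaves one nitrogen and ends up on its neighbour. A class means here the same pattern of bonds that form, break or change their order, between the same elements; its members are steps of two public data sets, computed anew.

Start with the reactant, `C=[C:1]1[N-:7][N@H+:9]1[CH2:8]C`. Its core is a ring of three atoms: the carbon C1 and the two nitrogens N7 and N9, which are bonded to each other. Outside the ring, C1 carries a methylene group through a double bond, the one double bond in the molecule. N7 has no substituent at all: it is bonded to its two ring neighbours and carries the formal negative charge. N9 has four bonds, to C1, to N7, to a hydrogen and to C8, and it carries the formal positive charge, so the molecule as a whole is neutral, with the two opposite charges on adjacent ring atoms. N9 is also drawn as a stereocentre. C8 is the methylene carbon of an ethyl group: it bears two hydrogens and a methyl group, and these stay on it through the step. What moves between the nitrogens is therefore the whole ethyl group, attached through C8, while the hydrogen on N9 stays where it is. In the product, `C=[C:1]1[N:7]([CH2:8]C)[NH:9]1`, the new bond C8-N7 puts the ethyl group on N7, N9 bears its hydrogen as its one substituent, and the formal charges are gone.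

On geometries from B3LYP-D3(BJ)/def2-SVP throughout: electronic energies in the gas phase, with barriers from the minimum at the reactant end of the path. This step's barrier is 63.2 kcal/mol at M06-2X/def2-TZVP and 61.3 kcal/mol at ωB97M-V/def2-TZVP: it moves by -1.9 kcal/mol. That move has a median of -0.1 kcal/mol in its class (59 steps computed alike) and runs from -1.8 kcal/mol to +0.6 kcal/mol in eight of ten: this step lies under the lower end of that span. Between M06-2X/def2-TZVP and ωB97M-V/def2-TZVP the class's median move is small, -0.1 kcal/mol: on a next step of this class computed alike it is the allowance that counts: 1.7 kcal/mol around the barrier at M06-2X/def2-TZVP with the median added, as in eight of ten or more of these steps. For this step the sum is 63.1 kcal/mol and the barrier at ωB97M-V/def2-TZVP 61.3 kcal/mol: 1.8 kcal/mol apart, outside the allowance; without the median added the miss is 1.9 kcal/mol; this step is one of the 59 steps counted.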